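`C[N:9]=[N+:6]=[N-:8].CC/[CH:4]=[CH:3]/C`

The ring to watch has five atoms: N9, N6 and N8 from the azide, and C4 and C3 from the alkene. The step is drawn as `C[N:9]=[N+:6]=[N-:8].CC/[CH:4]=[CH:3]/C>>CC[C@H:4]1[N:8]=[N:6][N:9](C)[C@@H:3]1C`. As drawn, from left to right, this step is a 1,3-dipolar cycloaddition of an azide to an alkene.

I take the partners one at a time, the way I would at the board. In `C[N:9]=[N+:6]=[N-:8]` the methyl group is on N9, N6 is the middle nitrogen with the formal plus charge, and N8 is the end nitrogen with the formal minus charge and no substituent. In `CC/[CH:4]=[CH:3]/C` C3 and C4 are joined by the double bond, drawn trans; C3 carries a methyl group and C4 an ethyl group, and each keeps its one hydrogen. In the drawn product `CC[C@H:4]1[N:8]=[N:6][N:9](C)[C@@H:3]1C` the ring is closed: N9 is bonded to C3, N8 is bonded to C4, and N9 still carries its methyl group. Two bonds form, N9-C3 and N8-C4. C3-C4 drops to a single bond, and N9-N6 drops to a single bond as well. Both partners end up whole in one molecule, and C3 and C4 are drawn as stereocentres there.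

For the energies that come next, unless the sentence names something else, read every energy as electronic energy at B3LYP-D3(BJ)/def2-SVP in the gas phase and every barrier as measured from the complex of the two partners. For the bonding, bond orders are Wiberg bond orders in the IAO basis and charges are IAO charges.

The pairs to watch are N9 with C3 and N8 with C4. Once 24% of the stretch of the path in which the bonds change lies behind, the electronic energy at B3LYP-D3(BJ)/def2-SVP in the gas phase has come to 15.9 kcal/mol above the complex of the two partners; N9-C3 measures 2.36 Å (bond order 0.14), N8-C4 measures 2.36 Å (0.16).

Where does the transition state lie? The transition state is reached at 43% of the stretch of the path in which the bonds change.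

What do N9-C3 and N8-C4 look like at that top? Once 43% of the stretch of the path in which the bonds change lies behind, the electronic energy at B3LYP-D3(BJ)/def2-SVP in the gas phase has come to 18.8 kcal/mol above the complex of the two partners; N9-C3 measures 2.18 Å (bond order 0.30), N8-C4 measures 2.15 Å (0.35).

How high is that top? In the calculation the climb comes out as a barrier that comes to 18.8 kcal/mol in electronic energy above the complex of the two partners at B3LYP-D3(BJ)/def2-SVP in the gas phase. Next to it stands a barrier that comes to 23.9 kcal/mol in electronic energy above the complex of the two partners at ωB97M-V/def2-TZVP//B3LYP-D3(BJ)/def2-SVP in the gas phase.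

Is this transition state early or late? Early or late is judged here by the bond orders: on average the two forming bonds have come 34% of their way at the transition state (early under 40%, late over 60%), which makes it early; the place on the way, in per cent of the stretch, is a second measure. Along the path the bonds change in one stage.

Beyond the top, read N9, C3, N8 and C4 once more. Once 98% of the stretch of the path in which the bonds change lies behind, the electronic energy at B3LYP-D3(BJ)/def2-SVP in the gas phase has come to 15.1 kcal/mol below the complex of the two partners; N9-C3 measures 1.60 Å (bond order 0.89), N8-C4 measures 1.58 Å (0.93). From the point at 98% of that stretch the energy has 9.9 kcal/mol yet to fall to the minimum at the product end of the path. The step as drawn comes out with a reaction energy that comes to -25.0 kcal/mol in electronic energy between the minima at the two ends of the path at B3LYP-D3(BJ)/def2-SVP in the gas phase.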